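The bonds that have to be made and broken are read from the reaction as drawn, `O=[C:9]1[CH2:8][C@@:4](c2cccnc2)(C(F)(F)F)[O:7]1>>O=[C:9]=[CH2:8].FC(F)(F)[C:4](c1cccnc1)=[O:7]`. C8-C4 breaks. O7-C9 breaks. C8-C9 rises to a double bond, and C4-O7 rises to a double bond. The step drawn here, read from left to right, is a [2+2] cycloreversion of a beta-lactone to a ketene and a carbonyl compound.

The reactant `O=[C:9]1[CH2:8][C@@:4](c2cccnc2)(C(F)(F)F)[O:7]1` holds a ring of four atoms, which runs from C9 through C8, C4 and O7 and back to C9. C9 is the carbonyl carbon of this ring and carries an unlabelled oxygen outside the ring, drawn with a double bond on both sides of the reaction. O7 is the ring oxygen, bonded to C9 and to C4, so the ring is a cyclic ester. C8 is a methylene carbon, with two hydrogens and no other substituent. C4 carries the substituents of the molecule: besides C8 and O7 it bears a trifluoromethyl group and a pyridyl group, and it is a stereocentre as drawn. The pyridyl group is joined to C4 through a ring carbon that stands one carbon away from the ring nitrogen.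

One end of the ring therefore bears both substituents, and the other end bears only hydrogens and the carbonyl oxygen. Opening the ring at C8-C4 and at O7-C9 gives two molecules from one. C8 and C9 make up the ketene `O=[C:9]=[CH2:8]`, with C8 as its methylene end and C9 as its central carbon, still holding the unlabelled oxygen. C4 and O7 make up the ketone `FC(F)(F)[C:4](c1cccnc1)=[O:7]`, in which C4 is the carbonyl carbon and still bears the trifluoromethyl group and the pyridyl group. The drawn bonds from C4 to these two groups are the same on both sides, and the pyridine ring is drawn alike in reactant and product. The ketone carries no stereocentre.

A path runs from the saddle point down to the beta-lactone at one end and to the ketene and the ketone at the other. How far have the two breaking bonds come at that saddle point, and where does this step stand among its like?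

How far a bond has come means the share that it has made of its change in Wiberg bond order between the path's two ends; energies are electronic, at B3LYP-D3(BJ)/def2-SVP, in the gas phase, counted from the minimum at the reactant end of the path. 52.7 kcal/mol is the barrier, +25.2 kcal/mol the reaction energy. At the saddle point C8-C4 measures 2.18 Å (bond order 0.37) and O7-C9 measures 1.85 Å (bond order 0.38). On the mean the two breaking bonds have come 62% of their way at the saddle point; the 143 steps of its class computed alike show a median of 62%, eight of ten between 55% and 68%: this step lies inside that span. These steps split at their median reaction energy, +25.4 kcal/mol: the less uphill half has its saddle points at a median of 57%, the other half at 65%: in this class the bonds have come less far at the saddle points of the less uphill steps; this step is of the less uphill half. Three classes computed alike, in the order of their median reaction energies, each with that median and with the median of how far the bonds have come at its saddle points: a Diels-Alder reaction, 3,848 steps: -34.9 kcal/mol, 35%; a 6 pi electrocyclic ring closure, 174 steps: -22.7 kcal/mol, 40%; this step's class, 143 steps: +25.4 kcal/mol, 62%. On a next step of this step's class allow for 7 points to either side of the class's median: eight of ten or more of its steps lie within that; less far the less uphill that next step is.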